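`C[C:7]#[N+:9][C-:6](c1cccc(C#N)c1)[CH:1]=[C:10](C)[CH3:5]`

In the left-hand molecule C7 carries a methyl group and a triple bond to the nitrogen N9, which bears the formal positive charge. N9 is joined to C6, and C6 bears the formal negative charge, a phenyl ring with a cyano group at its meta position, and C1. C1 has one hydrogen and a double bond to C10. C10 carries two methyl groups; one of them is C5, whose three hydrogens include H5. With its labels, the step is drawn as `C[C:7]#[N+:9][C-:6](c1cccc(C#N)c1)[CH:1]=[C:10](C)[CH3:5]>>C/[CH:7]=[N:9]/[C:6](c1cccc(C#N)c1)=[CH:1]\[C:10](C)=[CH2:5]`.

The step drawn here, read from left to right, is a [1,6] shift of hydrogen from a methyl group, cis to the dipole on the far carbon of the vinyl group, to the nitrile carbon of a C-vinyl nitrile ylide, giving a 2-azatriene.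

One bond to hydrogen breaks, H5-C5, and one forms, H5-C7. The two ends of this change are linked through a chain of six atoms: C5, C10, C1, C6, N9, C7. Along the carbon part of the chain, C5-C10 rises to a double bond, C10-C1 drops to a single bond and C1-C6 rises to a double bond. The product carries no formal charges as drawn. New in it are the hydrogen on C7, which also holds the methyl group and a double bond to nitrogen, and a methylene end at C5, with two hydrogens on that carbon.

On geometries from B3LYP-D3(BJ)/def2-SVP throughout: electronic energies in the gas phase, with barriers from the reactant at its lowest located minimum. 11.5 kcal/mol at B3LYP/def2-SVP, 11.0 kcal/mol at B3LYP-D3(BJ)/def2-SVP: this step's barrier moves by -0.5 kcal/mol between the two. For that change the class's median is -1.9 kcal/mol over 166 steps computed alike; eight of ten lie between -3.2 kcal/mol and -0.7 kcal/mol; this step lies over the upper end of that span. Take the barrier at B3LYP/def2-SVP of a next step computed alike and add the median of its class; the barrier at B3LYP-D3(BJ)/def2-SVP should lie within 1.3 kcal/mol of that: eight of ten or more of the steps counted came within the allowance. With nothing added this step's barriers at B3LYP/def2-SVP and at B3LYP-D3(BJ)/def2-SVP lie 0.5 kcal/mol apart; the class's median added gives a sum of 9.6 kcal/mol, 1.4 kcal/mol away: outside the allowance; for this one step adding the median widens the miss. This step is itself among the 166 steps counted.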